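In the step `CC[C:4]([CH2:8]C)([O-:7])[C:9](C(F)(F)F)=[O:1]>>CC[C:4](=[O:7])[C@@:9](C(F)(F)F)([CH2:8]C)[O-:1]`, which of the two carbon-carbon bonds at the travelling ethyl group has changed further by the time the transition state is reached? The step drawn here, read from left to right, is an alpha-ketol rearrangement of an alkoxide, a carbon group passing from the carbinol carbon to the carbonyl carbon. The structures show what has to happen. On the left, C4 carries the formal negative charge on O7, two ethyl groups and the neighbouring carbonyl carbon C9, which bears O1 and the trifluoromethyl group. C8 is the methylene carbon of the ethyl group that moves. C4-C8 breaks. C8-C9 forms. O7-C4 rises to a double bond, and C9-O1 drops to a single bond, which places the formal negative charge on O1 on the right. C4 keeps the other ethyl group.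

Three questions are open. Does an intermediate lie between the two ends, with C8 parted from C4 and still unattached to C9? Which bond moves first? And what happens to the charge on the two carbons that C8 links in turn?

On the first question, the path has a single stage. The bond to be broken begins with C4-C8 measuring 1.55 Å at the reactant end of the path, and the bond to be made ends with C8-C9 measuring 1.57 Å at the product end of the path. Between them lies a saddle point with a single imaginary frequency of 311i cm-1, and its geometry has C8-C9 at 2.23 Å and C4-C8 at 2.06 Å at the transition state. In the motion across this saddle point, C4-C8 makes up 85% of the stretching of the two forming and breaking bonds in the imaginary mode.

How far has each bond come? Here, by bond order is meant the Wiberg bond order in the IAO basis, by charge the IAO charge, at B3LYP-D3(BJ)/ma-def2-SVP (with p functions on hydrogen). The saddle point has C4-C8 with a bond order of 0.42 at the transition state and C8-C9 with a bond order of 0.27. C4-C8 has covered 57% of the way to its product bond order, while C8-C9 has covered 29% of the way to its product bond order. Along the path C4-C8 changes before C8-C9. The two carbon-oxygen bonds appear with O7-C4 with a bond order of 1.38 at the transition state and C9-O1 with a bond order of 1.54. On average the two forming and breaking bonds stand at 43% of their change in bond order, and this is a central transition state.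

Now the charges on the carbon skeleton. The reactant has a charge of -0.26 e on C8 at the reactant end of the path, and the saddle point has a charge of -0.31 e on C8 at the transition state. For the receiving atom, the reactant has a charge of 0.31 e on C9 at the reactant end of the path, and the saddle point has a charge of 0.25 e on C9 at the transition state.

How high is the pass, and where does the step end? Unless something else is named, an energy here is an electronic energy at ωB97M-V/def2-TZVP on geometries from B3LYP-D3(BJ)/ma-def2-SVP (with p functions on hydrogen) in a conductor-like polarizable continuum model of water and a barrier is counted from the minimum at the reactant end of the path; the geometries were optimised in that medium too. The climb to the saddle point comes out as a barrier of 17.5 kcal/mol at ωB97M-V/def2-TZVP//B3LYP-D3(BJ)/ma-def2-SVP (with p functions on hydrogen) in a conductor-like polarizable continuum model of water, in electronic energy, above the minimum at the reactant end of the path. The calculation closes the step with a reaction energy of -12.9 kcal/mol at ωB97M-V/def2-TZVP//B3LYP-D3(BJ)/ma-def2-SVP (with p functions on hydrogen) in a conductor-like polarizable continuum model of water, in electronic energy, between the minima at the two ends of the path.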